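In `C[C@H:1](O)[N+:2]([O-:5])=[CH2:4]>>C[CH:1](O)[O:5][N:2]=[CH2:4]`, the bond to make is C1-O5 and the bond to break is C1-N2. The class of this step gathers steps that start from one molecule, drawn from a public data set and recomputed at one level, in each of which, as here, a carbon-oxygen bond forms and a carbon-nitrogen bond breaks. Of a structure only the changing bonds, and which of them have an atom in common, decide on membership; 10 non-hydrogen atoms is the largest member's size. The reactant is a nitrone, an open chain with a small side chain on its nitrogen. N2 bears a formal positive charge and has three neighbours: O5, the methylene carbon C4, which is joined to it by a double bond, and C1. O5 bears a formal negative charge and has N2 as its one neighbour. C1 is the carbon of the side chain. It is drawn as a stereocentre and carries a methyl group, a hydroxyl group and one hydrogen. The two bonds named at the start share C1, and their other ends, N2 and O5, are neighbours in the reactant. A single molecule is drawn on each side, with the same atoms, and neither side shows a ring. New in the product is the oxygen link: O5 now joins N2 to C1, and both formal charges are gone. N2 has two neighbours, O5 and C4, while C1 bears two oxygens and is drawn with no configuration. The two barriers told here count from the minimum at the reactant end of the path; in this class one molecule passes through the saddle point; all at B3LYP-D3(BJ)/def2-SVP in the gas phase, the geometries and harmonic frequencies too. To the electronic barrier is added the change in zero-point energy, the energy that a molecule's vibrations keep even at absolute zero. -2.9 kcal/mol: that is the correction of this step, whose barrier is 59.4 kcal/mol in electronic energy and 56.5 kcal/mol with zero-point energy. 137 of this class's steps give a median correction of -2.1 kcal/mol; their middle four fifths span -2.7 kcal/mol to -0.9 kcal/mol; the step told here lies under that range. For a further step of the class: its electronic barrier less 2.1 kcal/mol, margin 1.2 kcal/mol: enough in at least four of five counted steps. For this step the median correction gives 57.3 kcal/mol, the computed barrier 56.5 kcal/mol: a gap of 0.8 kcal/mol, inside the margin; the margin is the longer of that range's two sides from the median, so a step beyond the end nearer the median can still lie inside it.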